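What sits on the atoms that are going to react? The reaction as drawn is `c1ccc([C:1]#[N+:4][S-:6])cc1.CS/[CH:5]=[CH:8]/C>>CS[C@@H:5]1[S:6][N:4]=[C:1](c2ccccc2)[C@H:8]1C`. C1 bears the phenyl ring and is joined by a triple bond to N4, which carries the positive formal charge; S6, bonded to N4, carries the negative one. In the other molecule a double bond joins C5 and C8; C5 bears the methylthio group and C8 bears a methyl group. The step drawn here, read from left to right, is a 1,3-dipolar cycloaddition of a nitrile sulfide to an alkene.

Which bonds have to change? C1-C8 forms, S6-C5 forms, and C8-C5 drops to a single bond. The product holds a five-membered ring of C1, N4, S6, C5 and C8, with C1-N4 drawn double.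

The saddle point and the minima on both sides were optimised at B3LYP-D3(BJ)/def2-SVP, and every other level here is a single point on those geometries. Two questions stay open. How high is the barrier, and how far does its number differ from one level to the next?

One convention comes in here: unless something else is named, an energy here is an electronic energy at B3LYP-D3(BJ)/def2-SVP in the gas phase and a barrier is counted from the separated molecules. What does the geometry's own level give? The step has a barrier that comes to 2.9 kcal/mol in electronic energy above the separated molecules at B3LYP-D3(BJ)/def2-SVP in the gas phase. Across the whole step the calculation has a -45.2 kcal/mol reaction energy in electronic energy between the separate, relaxed molecules of the two sides at B3LYP-D3(BJ)/def2-SVP in the gas phase.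

A sceptic now keeps the functional and changes the basis set. What happens to the number? On those geometries the step has a barrier that comes to 5.8 kcal/mol in electronic energy above the separated molecules at B3LYP-D3(BJ)/def2-TZVP//B3LYP-D3(BJ)/def2-SVP in the gas phase. For the two sides there is a -41.1 kcal/mol reaction energy in electronic energy between the separate, relaxed molecules of the two sides at B3LYP-D3(BJ)/def2-TZVP//B3LYP-D3(BJ)/def2-SVP in the gas phase. In electronic energy in the gas phase, the change from B3LYP-D3(BJ)/def2-SVP to B3LYP-D3(BJ)/def2-TZVP//B3LYP-D3(BJ)/def2-SVP raises the barrier, counted from the separated molecules, by 2.9 kcal/mol.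

Now the basis set stays that of the geometry and the functional changes. What then? Here the step has a barrier that comes to 2.7 kcal/mol in electronic energy above the separated molecules at PBE0-D3(BJ)/def2-SVP//B3LYP-D3(BJ)/def2-SVP in the gas phase. Its two sides are separated by a -54.1 kcal/mol reaction energy in electronic energy between the separate, relaxed molecules of the two sides at PBE0-D3(BJ)/def2-SVP//B3LYP-D3(BJ)/def2-SVP in the gas phase. In electronic energy in the gas phase, the change from B3LYP-D3(BJ)/def2-SVP to PBE0-D3(BJ)/def2-SVP//B3LYP-D3(BJ)/def2-SVP moves the barrier, counted from the separated molecules, by 0.2 kcal/mol: the two values count as about the same.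

A third functional remains to be tested, again with that basis set. On the same geometries the step has a barrier that comes to 7.9 kcal/mol in electronic energy above the separated molecules at ωB97X-D/def2-SVP//B3LYP-D3(BJ)/def2-SVP in the gas phase. The two sides stand at a -51.5 kcal/mol reaction energy in electronic energy between the separate, relaxed molecules of the two sides at ωB97X-D/def2-SVP//B3LYP-D3(BJ)/def2-SVP in the gas phase. In electronic energy in the gas phase, the change from B3LYP-D3(BJ)/def2-SVP to ωB97X-D/def2-SVP//B3LYP-D3(BJ)/def2-SVP raises the barrier, counted from the separated molecules, by 5.0 kcal/mol.

What if that third functional is paired with a different basis set? The calculation then has a barrier that comes to 9.7 kcal/mol in electronic energy above the separated molecules at ωB97X-D/6-311+G(d,p)//B3LYP-D3(BJ)/def2-SVP in the gas phase. For the whole step there is a -49.7 kcal/mol reaction energy in electronic energy between the separate, relaxed molecules of the two sides at ωB97X-D/6-311+G(d,p)//B3LYP-D3(BJ)/def2-SVP in the gas phase. In electronic energy in the gas phase, the change from B3LYP-D3(BJ)/def2-SVP to ωB97X-D/6-311+G(d,p)//B3LYP-D3(BJ)/def2-SVP raises the barrier, counted from the separated molecules, by 6.8 kcal/mol.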